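Question: how does the double hydrogen transfer in `NC(=O)N(O)OCO` run along its path, where does the transition state lie, and how high is the barrier?

Start from the structure as drawn, `N[C:7](N(O)O[CH2:4][OH:8])=[O:5]`. C7 is a carbonyl carbon: it is doubly bonded to O5, it bears an amino group, and it is joined to a nitrogen that carries a hydroxyl group and an oxygen link. That oxygen link leads to C4. C4 bears the hydrogen H4 and the hydroxyl oxygen O8, which in turn holds H8. In the product, `N[CH:7](N(O)O[CH:4]=[O:8])[OH:5]`, both hydrogens have changed sides. C4-H4 breaks and C7-H4 forms, which moves the carbon-bound hydrogen from one carbon to the other. O8-H8 breaks and O5-H8 forms, which moves the hydroxyl hydrogen from one oxygen to the other. C4-O8 rises to a double bond, and C7-O5 drops to a single bond. The reacting atoms C4, H4, C7, O5, H8 and O8 close a ring of six atoms at the transition state.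

What would one expect from the structures alone? The forecaster reasoned that reducing the carbonyl carbon would cost the delocalisation between its nitrogen neighbours and the carbonyl group, and it reasoned that the oxidation at the other carbon would give some of this back. From this balance the forecaster expected a late transition state. The forecaster argued that an uncatalysed transfer of a hydride-like hydrogen between two carbons in a cyclic arrangement should demand much reorganisation, so the barrier was expected to be high. The forecaster thought that the hydrogen on oxygen would be the more mobile one and that O5 would accept it readily. It therefore expected O5-H8 to change before C4-H4, with the carbon-bound hydrogen expected to move once C7 had been made more electrophilic. The forecaster pictured a single transition state on a path that would run in two stages.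

Now the path itself, from the reactant end. Two conventions come in here: barriers are counted from the minimum at the reactant end of the path; unless something else is named they are given in electronic energy, in the gas phase, at B3LYP-D3(BJ)/def2-SVP, and the bond orders are of Wiberg's kind, in the IAO basis. The place to look at the start is the pair of hydrogens and their distances to the atoms that will receive them: at 2% of the stretch of the path in which the bonds change the electronic energy at B3LYP-D3(BJ)/def2-SVP in the gas phase is 14.2 kcal/mol above the minimum at the reactant end of the path, with C7-H4 at 2.05 Å (bond order 0.03), O5-H8 at 1.60 Å (0.12), C4-H4 at 1.13 Å (0.89), O8-H8 at 0.98 Å (0.74).

At the top of the path the calculation finds a 47.2 kcal/mol barrier in electronic energy above the minimum at the reactant end of the path at B3LYP-D3(BJ)/def2-SVP in the gas phase. A single-point refinement on the same geometry yields a 50.4 kcal/mol barrier in electronic energy above the minimum at the reactant end of the path at ωB97M-V/def2-TZVP//B3LYP-D3(BJ)/def2-SVP in the gas phase. On the height, the blind forecast of 45.0 kcal/mol for the barrier in electronic energy above the minimum at the reactant end of the path at B3LYP-D3(BJ)/def2-SVP in the gas phase lies 2.2 kcal/mol under the calculated value.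

Where on the path does this top stand? The transition state lies at 51% of the stretch of the path in which the bonds change. The blind forecast that the transition state would be late does not hold: judged by how far the bond changes have come, the transition state is central.

Past the top, the bonds to look at are again the four to hydrogen, now seen from the product side: at 76% of the stretch of the path in which the bonds change the electronic energy at B3LYP-D3(BJ)/def2-SVP in the gas phase is 36.5 kcal/mol above the minimum at the reactant end of the path, with C7-H4 at 1.13 Å (bond order 0.79), O5-H8 at 1.01 Å (0.69), C4-H4 at 1.70 Å (0.11), O8-H8 at 1.51 Å (0.17).

Do the two new bonds change one after the other? In the computed path, along the path O5-H8 and C7-H4 change together. Turning to the sequence of the oxygen-bound and the carbon-bound hydrogen: the blind forecast that O5-H8 would change before C4-H4 along the path stays open: the calculation does not settle it. As for the number of stages, the forecast that the path would run in two stages does not hold: the path runs in one stage.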